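`O=C(O)[C:9](=O)[C:7](=[O:2])[O:4]O`

If the group on C9 of this molecule is a carboxy group in one case and an isopropenyl group in the other, what happens to the barrier for losing carbon monoxide?

Let's start from the drawings. C7 carries the double-bonded O2 and the peroxide oxygen O4, and it is joined to C9, a ketone carbon. The third neighbour of C9 is the group that varies: a carboxy group in `O=C(O)C(=O)C(=O)OO` and an isopropenyl group in `C=C(C)C(=O)C(=O)OO`. The step, drawn for the carboxy member, is `O=C(O)[C:9](=O)[C:7](=[O:2])[O:4]O>>[O+:2]#[C-:7].O=C(O)[C:9](=O)[O:4]O`. Read it atom by atom: C9-O4 forms, C9-C7 breaks and C7-O4 breaks, and C7 departs with O2 as carbon monoxide. So the varied group stands directly on an atom that gains one bond and loses another.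

The forecaster reasoned that C9 would carry a share of positive charge during the shift. It expected the carboxy group to pull electrons from C9 and give no relief. The forecaster thought the double bond of the isopropenyl group could spread that charge. The forecaster concluded that the isopropenyl member would have the lower barrier, and it guessed a definite size for the gap.

Unless something else is named, an energy here is an electronic energy at ωB97M-V/def2-TZVP on geometries from B3LYP-D3(BJ)/def2-SVP in the gas phase, and a barrier is counted from the minimum at the reactant end of the path. The blind forecast that the isopropenyl member would have the lower barrier does not hold: the barrier in electronic energy above the minimum at the reactant end of the path at ωB97M-V/def2-TZVP//B3LYP-D3(BJ)/def2-SVP in the gas phase for the carboxy member, 44.1 kcal/mol, is lower than that for the isopropenyl member, 46.3 kcal/mol. As for the size of the gap, the blind forecast of 3.0 kcal/mol for the gap by which the isopropenyl member would lie below the other, both barriers taken in electronic energy above the minimum at the reactant end of the path at ωB97M-V/def2-TZVP//B3LYP-D3(BJ)/def2-SVP in the gas phase, came out 5.2 kcal/mol too large. Across the pair, the barrier in electronic energy above the minimum at the reactant end of the path at ωB97M-V/def2-TZVP//B3LYP-D3(BJ)/def2-SVP in the gas phase of the carboxy member lies 2.2 kcal/mol below that of the isopropenyl member.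

Now look at each transition state, taking the bonds in turn. Bond orders are Wiberg bond orders in the IAO basis, at B3LYP-D3(BJ)/def2-SVP. The varied group sits on C9, and the new bond at that atom is C9-O4. The share of its change in bond order that C9-O4 has made at the transition state of the isopropenyl member, 44%, and that at the transition state of the carboxy member, 42%, are about the same. The bond that C9 gives up is the one to C7. The share of its change in bond order that C7-C9 has made at the transition state of the isopropenyl member, 9%, and the share of its change in bond order that C9-C7 has made at the transition state of the carboxy member, 5%, are about the same. That leaves C7-O4, the bond between the departing carbon and the peroxide oxygen. The share of its change in bond order that C7-O4 has made at the transition state of the isopropenyl member, 68%, and that at the transition state of the carboxy member, 70%, are about the same.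

Each member also has its own ranking of the three bonds. At the transition state of the carboxy member, C9-O4 is less advanced than C7-O4, and at the transition state of the carboxy member, C9-O4 is further along than C9-C7. At the transition state of the isopropenyl member, C7-O4 is further along than C9-O4, and at the transition state of the isopropenyl member, C9-O4 is further along than C7-C9.

How evenly do the three bonds change? The synchronicity at the transition state of the isopropenyl member, 0.61, and that at the transition state of the carboxy member, 0.57, are about the same, and the mean share of their change in bond order that the three forming and breaking bonds have made at the transition state of the isopropenyl member, 40%, and that at the transition state of the carboxy member, 39%, are about the same. Where along the path does each saddle point sit? The transition state of the carboxy member is early, while the transition state of the isopropenyl member is central. And where does the step end? The reaction energy in electronic energy between the minima at the two ends of the path at ωB97M-V/def2-TZVP//B3LYP-D3(BJ)/def2-SVP in the gas phase for the isopropenyl member, -9.2 kcal/mol, and that for the carboxy member, -8.5 kcal/mol, are about the same.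

For a second reading of the barriers, the carboxy member has a barrier for the carboxy member of 44.5 kcal/mol in electronic energy above the minimum at the reactant end of the path at B3LYP-D3(BJ)/def2-SVP in the gas phase. The isopropenyl member has a barrier for the isopropenyl member of 46.6 kcal/mol in electronic energy above the minimum at the reactant end of the path at B3LYP-D3(BJ)/def2-SVP in the gas phase.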